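In `Cl[C:9]#[N+:7][O-:5].CO[C@H](C)[CH:1]=[O:3]>>CO[C@H](C)[C@@H:1]1[O:5][N:7]=[C:9](Cl)[O:3]1`, a chlorine atom is the single substituent on C9, the carbon end of the nitrile oxide. C9-N7 is drawn as a triple bond; N7 bears the formal positive charge and O5, the terminal oxygen, the formal negative charge. In the aldehyde, C1 is the carbonyl carbon: it is double-bonded to O3, carries one hydrogen, and is joined to a stereogenic carbon. That neighbouring carbon bears a methoxy group, a methyl group and a hydrogen, so the methoxy oxygen stands two bonds from C1, and the methyl carbon likewise. As drawn, from left to right, this step is a 1,3-dipolar cycloaddition of a nitrile oxide to a carbonyl group.

Two bonds form. C9-O3 is a new bond between the chlorine-bearing carbon of the nitrile oxide and the carbonyl oxygen, and O5-C1 is a new bond between the terminal oxygen of the nitrile oxide and the carbonyl carbon. Each reactant thus contributes two atoms to the new connections: C9 and O5 from the nitrile oxide, O3 and C1 from the aldehyde. No atom leaves, and the product holds every atom of the two reactants. On the way to the product, O3-C1 drops to a single bond, C9-N7 is drawn as a double bond in the product, and O5-N7 is drawn as a single bond on both sides. The formal charges on N7 and O5 are absent from the product. At the saddle point the reacting atoms form a ring of five atoms.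

The product `CO[C@H](C)[C@@H:1]1[O:5][N:7]=[C:9](Cl)[O:3]1` contains a five-membered ring, closed through C1, O5, N7, C9 and O3, with two oxygens, one nitrogen and two carbons as its members. In that ring C1 is bonded to both O3 and O5, keeps its hydrogen and its side chain, and is drawn as a stereogenic centre of one configuration. C9 keeps its chlorine and is bonded to N7 and O3. The side chain on C1 keeps its methoxy group, its methyl group and its hydrogen, and the stereogenic carbon there stays as drawn in the aldehyde.

At B3LYP-D3(BJ)/def2-SVP in the gas phase: electronic energies, counted from the complex of the two partners; a bond's progress is the share made of its change in Wiberg bond order between the path's two ends. The barrier comes to 13.3 kcal/mol, the reaction energy to -34.9 kcal/mol. The saddle point has C9-O3 at 1.99 Å (bond order 0.28) and O5-C1 at 2.17 Å (bond order 0.28). On the mean the two forming bonds have come 28% of their way at the saddle point; the 72 steps of its class computed alike show a median of 30%, eight of ten between 27% and 31%: this step lies at the lower edge of that span, within a point of its end. Of these steps the half with a reaction energy of -27.9 kcal/mol or under has its saddle points at a median of 29%, the other half at 30%: within a point of each other: in this class the two halves do not part; this step is of the more downhill half. Its class beside two others computed alike, in the order of their median reaction energies; each gives that median and the median of how far the bonds have come at the saddle points: 179 steps of the kind an epoxidation of an alkene by a peracid (the Prilezhaev reaction): -53.6 kcal/mol, 27%; this step's own class, 72 steps: -27.9 kcal/mol, 30%; 113 steps of the kind a loss of dihydrogen from a cyclohexa-1,4-diene to an arene: -2.4 kcal/mol, 48%. Eight of ten or more of the steps of this step's class keep within 3 points of its median; allow for as much on a next step of the class. This step's reaction energy is better taken from ωB97M-V/def2-TZVP, which on the same geometries gives -43.8 kcal/mol. At ωB97M-V/def2-TZVP the median reaction energy for this step's class would be about -38 kcal/mol in place of -27.9 kcal/mol.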